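On seeing this four-membered ring, the forecaster pictured it splitting across into two pieces. Let us put the step on the board: `N#CC[N:6]1[CH2:9][CH2:3][C:4]1=O>>N#CC[N:6]=[C:4]=O.[CH2:9]=[CH2:3]`. We walk round the ring of `N#CC[N:6]1[CH2:9][CH2:3][C:4]1=O` and meet N6, C9, C3 and C4 in turn. C4 carries the carbonyl oxygen, N6 carries the cyanomethyl group, and C3 and C9 are plain methylene groups. On the right of the arrow we write `N#CC[N:6]=[C:4]=O` and `[CH2:9]=[CH2:3]`. Reading across, C3-C4 breaks, C9-N6 breaks, C3-C9 rises to a double bond and N6-C4 rises to a double bond.

The step drawn here, read from left to right, is a [2+2] cycloreversion of a beta-lactam to an alkene and an isocyanate.

What would somebody with only these drawings say? Let us follow the forecaster before we look at anything computed. The forecaster asked which bond would lead. The forecaster reasoned that the nitrogen lone pair would support the carbonyl carbon C4 as C3 moved off. That support should weaken C3-C4 and should draw N6-C4 in toward the isocyanate core. The forecaster expected C3-C4 to stretch beyond C9-N6 at the transition state. The forecaster argued that C9-N6 would lag because an early break would leave a poorly stabilised fragment. It reasoned that this bond would lengthen only once the isocyanate core was forming.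

And what would all this cost? The forecaster reasoned that two strong sigma bonds would have to go in a near-forbidden suprafacial geometry. It thought that this would be the main cost of the step. The forecaster assumed that the cyano group would trim the donating power of the nitrogen lone pair and would push the barrier up.

What would the saddle point look like? The forecaster pictured both breaking bonds as substantially but incompletely broken. It judged that the emerging double bonds would be partly formed. The forecaster concluded that the transition state would be central.

Now we turn to the calculation, and we take things in the order the board invites: energies, then distances, then charges and bond orders. What follows is electronic energy at ωB97M-V/def2-TZVP on geometries from B3LYP-D3(BJ)/def2-SVP in the gas phase wherever nothing else is named, with each barrier counted from the reactant at its lowest located minimum. Between the two sides of the arrow stands a 21.4 kcal/mol reaction energy in electronic energy between the separate, relaxed molecules of the two sides at ωB97M-V/def2-TZVP//B3LYP-D3(BJ)/def2-SVP in the gas phase.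

How high is the saddle point over the ring? Keeping the structures of the saddle point and of the minima on both sides as B3LYP-D3(BJ)/def2-SVP gave them, the barrier in electronic energy above the reactant at its lowest located minimum in the gas phase is 57.0 kcal/mol at B3LYP-D3(BJ)/def2-SVP, 58.6 kcal/mol at M06-2X/def2-TZVP, 66.0 kcal/mol at ωB97X-D/def2-SVP, 60.1 kcal/mol at ωB97X-D/def2-TZVP and 58.4 kcal/mol at ωB97M-V/def2-TZVP. The blind forecast of 57.0 kcal/mol for the barrier in electronic energy above the reactant at its lowest located minimum at ωB97M-V/def2-TZVP//B3LYP-D3(BJ)/def2-SVP in the gas phase lies 1.4 kcal/mol under the calculated value and counts as a hit.

What does a surrounding medium do to that climb? Going from the gas phase to the SMD (solvation model based on density) continuum model of acetonitrile at B3LYP-D3(BJ)/def2-SVP, in electronic energy, moves the barrier, counted from the reactant at its lowest located minimum, by 0.9 kcal/mol, which counts as about the same. On the same footing, going from the gas phase to the SMD (solvation model based on density) continuum model of toluene at B3LYP-D3(BJ)/def2-SVP, in electronic energy, raises the barrier, counted from the reactant at its lowest located minimum, by 1.1 kcal/mol.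

Now the two ring bonds that have to go, one at a time. On the carbonyl side of the ring, the path carries a C3-C4 distance of 1.54 Å at the reactant end of the path and then a C3-C4 distance of 1.91 Å at the transition state. As to that distance, the forecast of 2.15 Å for C3-C4 is 0.24 Å longer than the calculated value. Over on the nitrogen side, the path carries a C9-N6 distance of 1.47 Å at the reactant end of the path and then a C9-N6 distance of 2.26 Å at the transition state. The forecast of 1.95 Å for C9-N6 is 0.31 Å shorter than the calculated value. The guess that C3-C4 would stretch beyond a lagging C9-N6 does not hold: C9-N6 has stretched further.

We move from distances to bonding. Charges are IAO charges and bond orders are Wiberg bond orders in the IAO basis, at B3LYP-D3(BJ)/def2-SVP. At the nitrogen we note a charge of -0.20 e on N6 at the reactant end of the path and a charge of -0.43 e on N6 at the transition state. At the carbonyl carbon we note a charge of 0.43 e on C4 at the reactant end of the path and a charge of 0.48 e on C4 at the transition state. The two methylene carbons come next, with a charge of -0.30 e on C3 at the reactant end of the path and a charge of -0.34 e on C3 at the transition state, then a charge of -0.14 e on C9 at the reactant end of the path and a charge of -0.08 e on C9 at the transition state.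

At the transition state the two breaking bonds carry a bond order of 0.44 for C3-C4 and a bond order of 0.20 for C9-N6. The remaining pair carries a bond order of 1.44 for C3-C9 and a bond order of 1.54 for N6-C4.

How far is that along the whole change? C3-C4 has made 53% of its change in bond order, and C9-N6 has made 79% of its change in bond order. On average the two breaking bonds stand at 66% of their change in bond order. Beside that stands a synchronicity of 0.80 at the transition state. Along the path the bonds change in one stage. On the look of the saddle point, the blind forecast that the transition state would be central does not hold: the transition state is late.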